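Student: How close can someone get to the barrier and the transition-state geometry of this fragmentation just by looking at the structures?

Let me begin with what the forecaster could see, and what not. It had the reactant `CO[CH:1]([CH:2]=O)[CH2:9][NH:8]N` and the two products, `CO[CH:1]=[CH2:9]` and `N[NH:8][CH:2]=O`. It was told which bonds change, which method and medium would be used, and what was being asked. It saw no energy, no length, nothing from the calculation itself.

The drawn structures already say a good deal. C1 carries the methoxy group, the formyl carbon C2 and the methylene carbon C9. C9 is joined to N8, and N8 bears the terminal amino group. In the step N8-C2 forms, C1-C2 breaks and C9-N8 breaks, while C1-C9 rises to a double bond. The formyl group therefore moves from carbon to nitrogen, and the rest of the chain leaves as the vinyl ether. The reacting atoms C2, C1, C9 and N8 form a ring of four atoms at the transition state.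

From here the forecaster reasoned as follows. It thought that a ring of four reacting atoms would give poor orbital overlap, so that the barrier should be large when set against transfers through a ring of six. The forecaster argued that the substituents would soften this. The methoxy lone pair was expected to feed the growing double bond and to steady any positive character on C1. The lone pair on N8 was expected to be made more nucleophilic by the neighbouring amino nitrogen, so that it could start to bond to C2. The carbonyl oxygen was expected to take up electron density during the transfer. The forecaster concluded that the barrier would stay large but would be eased by these lone pairs. On geometry, it reasoned that C1-C2 would be stretched further than C9-N8 at the transition state. With breaking partly done and the new bond partly made, the forecaster judged that the transition state should lie in the middle of the path.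

Now to the calculation, geometry first. In the reactant minimum the two bonds that will break start out as ordinary single bonds, with C1-C2 at 1.53 Å at the reactant end of the path and C9-N8 at 1.46 Å. The optimised saddle point has C1-C2 at 1.91 Å at the transition state. The forecast of 2.10 Å for C1-C2 is 0.19 Å longer than the calculated value. The other breaking bond appears in the same structure as C9-N8 at 1.99 Å. For this second length, the forecast of 1.90 Å for C9-N8 is 0.09 Å shorter than the calculated value and counts as a hit. The guess that C1-C2 would be stretched further than C9-N8 does not hold: C9-N8 is the more stretched bond. The new bond is found as N8-C2 at 1.58 Å, on its way to N8-C2 at 1.36 Å at the product end of the path. The saddle point has a single imaginary frequency of 760i cm-1; within that mode C1-C2 makes up 51% of the stretching of the three forming and breaking bonds in the imaginary mode, and C9-N8 makes up 41% of the stretching of the three forming and breaking bonds in the imaginary mode.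

Lengths alone leave open how much of each bond remains, and for that we turn to bond orders. A word on terms: by bond order is meant the Wiberg bond order in the IAO basis, by charge the IAO charge, at B3LYP-D3(BJ)/def2-SVP. The computed values are a bond order of 0.48 for C1-C2 at the transition state and a bond order of 0.42 for C9-N8. The forming bond shows a bond order of 0.79 for N8-C2, and the carbon-carbon bond of the future vinyl ether shows a bond order of 1.26 for C1-C9. Expressed as progress, on average the three forming and breaking bonds stand at 57% of their change in bond order. That brings us to where the saddle point lies on the path: the blind forecast that the transition state would be central holds: the saddle point is central.

Last, the energies. One convention covers them: unless something else is named, an energy here is an electronic energy at ωB97M-V/def2-TZVP on geometries from B3LYP-D3(BJ)/def2-SVP in the gas phase, and a barrier is counted from the minimum at the reactant end of the path. The products lie at a reaction energy in electronic energy between the minima at the two ends of the path at ωB97M-V/def2-TZVP//B3LYP-D3(BJ)/def2-SVP in the gas phase that comes to -11.5 kcal/mol. For the climb, the geometry method itself yields a 56.1 kcal/mol barrier in electronic energy above the minimum at the reactant end of the path at B3LYP-D3(BJ)/def2-SVP in the gas phase. The reference method returns a 60.3 kcal/mol barrier in electronic energy above the minimum at the reactant end of the path at ωB97M-V/def2-TZVP//B3LYP-D3(BJ)/def2-SVP in the gas phase. Against that number, the blind forecast of 45.0 kcal/mol for the barrier in electronic energy above the minimum at the reactant end of the path at ωB97M-V/def2-TZVP//B3LYP-D3(BJ)/def2-SVP in the gas phase lies 15.3 kcal/mol under the calculated value.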